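Study notes, starting with what sits at the reacting atoms in `C[C:2](C)=[N+:5](c1ccc(Cl)cc1)[BH3-:4]>>C[CH:2](C)[N:5](c1ccc(Cl)cc1)[BH2:4]`. C2 carries two methyl groups, N5 carries a phenyl ring with a chlorine para to it, and B4 carries three hydrogens, one of them named H4. As drawn, from left to right, this step is a hydride shift from boron to carbon in the Lewis adduct of a borane and an imine. The step starts from the Lewis adduct of the borane and the imine, and the B-N bond stays; the saddle point and the path are computed here for that adduct alone, in the gas phase. Left side: one molecule with a formal plus charge on N5 and a formal minus charge on B4, and a double bond joining C2 to N5. Counting neighbours there, C2 has three, the two methyl carbons and N5; N5 has three, C2, B4 and the ring carbon; B4 has four, N5 and its three hydrogens. Right side: again one molecule, this time neutral at every atom as drawn. The new bond is H4-C2. B4-H4 is gone, with H4 passing from B4 to C2, and C2-N5 drops to a single bond. Neighbour count on this side: C2 has four, the two methyl carbons, N5 and the former H4, and B4 has three, N5 and two hydrogens. The two methyl groups and the former H4 on C2 now make an isopropyl group on N5.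

All energies are electronic energies in the gas phase; reaction energies are differences between the reactant and the product, each at its lowest located minimum; the geometries come from B3LYP-D3(BJ)/def2-SVP and stay the same at both levels. This step's reaction energy reads -24.3 kcal/mol at B3LYP-D3(BJ)/def2-SVP and -22.8 kcal/mol at B3LYP-D3(BJ)/def2-TZVP; the shift is +1.5 kcal/mol. Among the 90 steps counted for this class, the shift has a median of +1.3 kcal/mol, eight of ten from +0.9 kcal/mol to +1.6 kcal/mol; this step is among those counted and lies inside that span. For a further step of this class, its reaction energy at B3LYP-D3(BJ)/def2-SVP plus 1.3 kcal/mol stands for the one at B3LYP-D3(BJ)/def2-TZVP, with a margin of 0.4 kcal/mol, as far as that span reaches from the median; it is the shift's spread that the margin measures: how near either level comes to the true value is another matter. Worked on this step, -24.3 kcal/mol plus 1.3 kcal/mol makes -23.0 kcal/mol, against -22.8 kcal/mol at B3LYP-D3(BJ)/def2-TZVP; 0.2 kcal/mol apart, inside the margin.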